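The question is which two bonds can close the ring when `C#[N+][NH-]` adds to `C#CCc1ccoc1`, and how the two orientations compare at their transition states.

In the three-atom partner, `[CH:6]#[N+:5][NH-:8]`, the chain runs C6, N5, N8. C6 bears one hydrogen and a triple bond to N5, N5 bears the formal positive charge, and N8 bears one hydrogen and the formal negative charge. No substituent sits on either end of this chain. In the alkyne, `c1cc(C[C:3]#[CH:1])co1`, C1 is the bare end with its hydrogen, and C3 carries a methylene group that links it to a furan ring. The two ends of the triple bond differ, as do the two ends of the chain, and two orientations are open.

The substituted carbon at nitrogen path is drawn `[CH:6]#[N+:5][NH-:8].c1cc(C[C:3]#[CH:1])co1>>c1cc(C[c:3]2[nH:8][n:5][cH:6][cH:1]2)co1`. Here C6-C1 forms and N8-C3 forms, and the methylene group ends up on a ring carbon bonded to N8, as in `c1cc(Cc2ccoc2)[nH]n1`. The substituted carbon at carbon path is drawn `[CH:6]#[N+:5][NH-:8].c1cc(C[C:3]#[CH:1])co1>>c1cc(C[c:3]2[cH:6][n:5][nH:8][cH:1]2)co1`. Here C6-C3 forms and N8-C1 forms, and the methylene group ends up on C3, flanked by C6 and C1, as in `c1cc(C[c:3]2[cH:6][n:5][nH:8][cH:1]2)co1`. Both products hold a five-membered ring of C1, C3, C6, N5 and N8.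

From these structures the forecaster reasoned that the occupied orbital of the three-atom partner would be largest on C6. It reasoned that the empty orbital of the alkyne would be largest on C1, and it argued that matching these two ends would favour the C6-C1 bond. The forecaster judged that the branch on C3 would meet the slim N8 end with less trouble than the C6 end. The forecaster thought that C3 would carry some positive character and would suit bonding to N8. The forecaster expected that the substituted carbon at nitrogen path would have the lower barrier.

For the energies, the level is ωB97M-V/def2-TZVP//B3LYP-D3(BJ)/def2-SVP in the gas phase, the energies are given in electronic energy and a barrier is counted from the separated molecules, unless something else is named. The blind forecast that the substituted carbon at nitrogen path would have the lower barrier does not hold: the barrier in electronic energy above the separated molecules at ωB97M-V/def2-TZVP//B3LYP-D3(BJ)/def2-SVP in the gas phase on the substituted carbon at carbon path, 9.5 kcal/mol, and that on the substituted carbon at nitrogen path, 9.0 kcal/mol, are about the same.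

The next thing to inspect is the pair of forming bonds, and by bond order is meant the Wiberg bond order in the IAO basis, at B3LYP-D3(BJ)/def2-SVP. Take the path with N8 at C3. C6-C1 has covered 18% of the way to its product bond order at the transition state of the substituted carbon at nitrogen path, and N8-C3 has covered 14% of the way to its product bond order. Now take the path with C6 at C3. C6-C3 has covered 18% of the way to its product bond order at the transition state of the substituted carbon at carbon path, and N8-C1 has covered 16% of the way to its product bond order. C6-C3 and N8-C1 are about equally far along at the transition state of the substituted carbon at carbon path.

Both paths start from the same separated molecules, and their barriers can be set side by side. The barrier in electronic energy above the separated molecules at ωB97M-V/def2-TZVP//B3LYP-D3(BJ)/def2-SVP in the gas phase of the substituted carbon at nitrogen path and that of the substituted carbon at carbon path lie 0.5 kcal/mol apart, which counts as about the same. The substituted carbon at nitrogen path and the substituted carbon at carbon path lie too close to name a winner.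

Two questions remain about the transition states themselves. On how far the forming bonds have come, the mean share of their change in bond order that the two forming bonds have made at the transition state of the substituted carbon at carbon path, 17%, and that at the transition state of the substituted carbon at nitrogen path, 16%, are about the same, and the transition state is early in both paths. As for synchronicity, the synchronicity at the transition state of the substituted carbon at nitrogen path, 0.87, is smaller than that at the transition state of the substituted carbon at carbon path, 0.96.

At the product side of the fork, the reaction energy in electronic energy between the separate, relaxed molecules of the two sides at ωB97M-V/def2-TZVP//B3LYP-D3(BJ)/def2-SVP in the gas phase on the substituted carbon at carbon path, -110.9 kcal/mol, is higher than that on the substituted carbon at nitrogen path, -113.1 kcal/mol. Last comes the level used for the geometries, where the barrier in electronic energy above the separated molecules at B3LYP-D3(BJ)/def2-SVP in the gas phase on the substituted carbon at carbon path, 6.6 kcal/mol, and that on the substituted carbon at nitrogen path, 5.9 kcal/mol, are about the same.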